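The step as drawn is `CC(=O)[C:9]#[N+:2][N-:4]C.Fc1cc(F)cc([C:6]#[N:5])c1>>CC(=O)[c:9]1[n:2][n:4](C)[c:6](-c2cc(F)cc(F)c2)[n:5]1`. In the left-hand molecule, C9 carries an acetyl group and is triple-bonded to N2, which bears the formal positive charge. N4, bonded to N2, bears the formal negative charge and a methyl group. In the other molecule, C6 is the carbon of the cyano group and is attached to a phenyl ring with two fluorine atoms, while N5 is the nitrogen of that cyano group.

Which bonds must form? C9-N5 and N4-C6 are the two new bonds. They close a five-membered ring of C9, N2, N4, C6 and N5, with the acetyl group on C9, the methyl group on N4 and the fluorinated phenyl ring on C6. The step drawn here, read from left to right, is a 1,3-dipolar cycloaddition of a nitrile imine to a nitrile.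

At what level was the geometry found? The saddle point and the minima on both sides of it were optimised at B3LYP-D3(BJ)/def2-SVP, and every other level here is a single point on those geometries. What follows is electronic energy at B3LYP-D3(BJ)/def2-SVP in the gas phase wherever nothing else is named, with each barrier counted from the separated molecules.

What does going to M06-2X/def2-TZVP do to the barrier of this step? In electronic energy in the gas phase, the change from B3LYP-D3(BJ)/def2-SVP to M06-2X/def2-TZVP//B3LYP-D3(BJ)/def2-SVP raises the barrier, counted from the separated molecules, by 7.2 kcal/mol.

And what does going to ωB97X-D/6-311+G(d,p) do to it? In electronic energy in the gas phase, the change from B3LYP-D3(BJ)/def2-SVP to ωB97X-D/6-311+G(d,p)//B3LYP-D3(BJ)/def2-SVP raises the barrier, counted from the separated molecules, by 5.3 kcal/mol.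

How high, then, is the barrier at each of the three levels? With the saddle point and the minima on both sides kept as optimised at B3LYP-D3(BJ)/def2-SVP, the barrier in electronic energy above the separated molecules in the gas phase comes to 2.0 kcal/mol at B3LYP-D3(BJ)/def2-SVP, 9.2 kcal/mol at M06-2X/def2-TZVP and 7.3 kcal/mol at ωB97X-D/6-311+G(d,p).

What separates the two sides of the step once the ring is closed? The path from the two molecules to the ring carries a reaction energy in electronic energy between the separate, relaxed molecules of the two sides at B3LYP-D3(BJ)/def2-SVP in the gas phase that comes to -82.7 kcal/mol. Next comes a reaction energy in electronic energy between the separate, relaxed molecules of the two sides at M06-2X/def2-TZVP//B3LYP-D3(BJ)/def2-SVP in the gas phase that comes to -82.1 kcal/mol. The third figure for this step is a reaction energy in electronic energy between the separate, relaxed molecules of the two sides at ωB97X-D/6-311+G(d,p)//B3LYP-D3(BJ)/def2-SVP in the gas phase that comes to -85.0 kcal/mol.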